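Look at the two molecules with me and read off what sits where. The alkyne is `C[C:2]#[CH:7]`: C2 carries a methyl group, and C7 is the terminal carbon with its own hydrogen. The other partner is `C=[C:8]=[CH:3][CH2:9]N`: C8 is the middle carbon of the cumulated pair of double bonds, with a methylene end on one side and C3 on the other. C3 is joined to C9, and C9 bears the amino group and the hydrogen H9. The product is `C=[C:8]([C:2](C)=[CH2:7])/[CH:3]=[CH:9]/N`.

Which bonds must change? C8-C2 forms and joins the two molecules. C9-H9 breaks, and C7-H9 forms, so H9 passes from one partner to the other. C3-C9 rises to a double bond, C8-C3 drops to a single bond, and the triple bond C2-C7 drops to a double bond. At the transition state the reacting atoms C9, C3, C8, C2, C7 and H9 form a ring of six.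

What would you say with only these drawings before you? A forecaster tried. The forecaster reasoned that an alkyne without any activating group should be a poor acceptor for such a hydrogen shift, so the climb should be higher than with activated partners. It reasoned that the cumulated double bonds and the amino group next to H9 should take something off that climb again. The forecaster pictured a single pass through the ring, and it expected no intermediate along the way. It thought that the carbon-carbon bond would build up first, and that the hydrogen would move as the ring closes. The forecaster argued that a strong energetic drive would stand against bond changes of like extent, so the saddle point should sit midway.

Now to the calculation, and two conventions come before anything else. For the energies, barriers are counted from the complex of the two partners; unless something else is named they are given in electronic energy, in the gas phase, at B3LYP-D3(BJ)/def2-SVP. For the bonds, charges are IAO charges and bond orders are Wiberg bond orders in the IAO basis.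

Start at the top of the path and look at where H9 stands between its two carbons, and at the distance between C8 and C2: at 42% of the stretch of the path in which the bonds change the electronic energy at B3LYP-D3(BJ)/def2-SVP in the gas phase is 32.0 kcal/mol above the complex of the two partners, with C7-H9 at 1.49 Å (bond order 0.33), C8-C2 at 2.35 Å (0.27), C9-H9 at 1.26 Å (0.58). The climb comes out as a 32.0 kcal/mol barrier in electronic energy above the complex of the two partners at B3LYP-D3(BJ)/def2-SVP in the gas phase. On the same geometries the second method yields a 39.4 kcal/mol barrier in electronic energy above the complex of the two partners at ωB97M-V/def2-TZVP//B3LYP-D3(BJ)/def2-SVP in the gas phase. As for the height, the blind forecast of 30.0 kcal/mol for the barrier in electronic energy above the complex of the two partners at B3LYP-D3(BJ)/def2-SVP in the gas phase lies 2.0 kcal/mol under the calculated value and counts as a hit.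

Where on the path is this saddle point? The blind forecast that the transition state would be central does not hold: judged by how far the bond changes have come, the transition state is early.

Next, go to the product end and look at the same three bonds again: at 99% of the stretch of the path in which the bonds change the electronic energy at B3LYP-D3(BJ)/def2-SVP in the gas phase is 29.6 kcal/mol below the complex of the two partners, with C7-H9 at 1.08 Å (bond order 0.93), C8-C2 at 1.75 Å (0.92), C9-H9 at 2.01 Å (0.03).

How many stages does the path have? The blind forecast that the path would run in one stage holds: the path has a single stage.

That leaves the sequence of the carbon-carbon bond and the hydrogen shift. C8-C2 reaches half of its change at 54% of the stretch of the path in which the bonds change, and C9-H9 reaches half of its change at 45% of that stretch. The blind forecast that C8-C2 would change before C9-H9 along the path has the numbers leaning against it: they put C9-H9 ahead, though not by enough on every measure for a firm call.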